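Start with the two rings as drawn. The hydrogen member is `[cH:5]1cn[nH:2][cH:8]1` and the ethynyl member is `C#C[c:8]1[cH:5]cn[nH:2]1`. In both, C8 is a ring carbon bonded to N2, the nitrogen that carries a hydrogen, and to C5, the ring carbon that holds H5. The step moves H5 across: C5-H5 breaks and C8-H5 forms, through a ring of three atoms, H5, C5 and C8. As drawn, the product `[C+:5]1=C[N-][NH:2][CH2:8]1` has a tetrahedral C8, a positive formal charge on C5 and a negative formal charge on the other nitrogen. The one change sits directly on C8, the atom that receives H5: a hydrogen there in one member, an ethynyl group in the other.

What would one guess from that alone? The forecaster reasoned that conjugation between the ethynyl group and the ring would be partly given up as C8 turns tetrahedral, which should cost something. The forecaster argued that C8 would carry a share of positive charge in the bridged arrangement, and that the ethynyl group should steady such a centre through its pi system. It was expected that this second effect would outweigh the lost conjugation, so the ethynyl member should cross with a small advantage.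

A word on the energies before any of them appears: unless something else is named, an energy here is an electronic energy at ωB97M-V/def2-TZVP on geometries from B3LYP-D3(BJ)/def2-SVP in the gas phase, and a barrier is counted from the minimum at the reactant end of the path. At this level, the barrier of the ethynyl member lies 4.8 kcal/mol above that of the hydrogen member. On the order of the two barriers, the forecast that the ethynyl member would have the lower barrier does not hold: the barrier for the ethynyl member, 84.9 kcal/mol, is higher than that for the hydrogen member, 80.1 kcal/mol. On the size of the gap, the forecast of 2.0 kcal/mol for the gap by which the ethynyl member would lie below the other came out 6.8 kcal/mol too large.

Now the two transition states, bond by bond; bond orders are Wiberg bond orders in the IAO basis and charges are IAO charges, at B3LYP-D3(BJ)/def2-SVP. The group stands on C8. C8-H5 is the bond to ask about at the start, and the calculation gives that the share of its change in bond order that C8-H5 has made at the transition state of the ethynyl member, 77%, is larger than that at the transition state of the hydrogen member, 71%. For the bond that H5 leaves, the share of its change in bond order that C5-H5 has made at the transition state of the hydrogen member, 75%, is smaller than that at the transition state of the ethynyl member, 81%. Within each member, at the transition state of the hydrogen member, C5-H5 and C8-H5 are about equally far along, and C5-H5 and C8-H5 are about equally far along at the transition state of the ethynyl member. On position along the path, the calculation finds that the transition state is late in both members.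

Then the charges on the three atoms of the small ring. At C8, the substituted atom, the charge on C8 at the transition state of the hydrogen member, -0.15 e, is more negative than that at the transition state of the ethynyl member, -0.03 e. Neither charge is positive, so by this measure the forecast that C8 would carry a share of positive charge does not hold. At C5, the charge on C5 at the transition state of the ethynyl member, -0.29 e, is more positive than that at the transition state of the hydrogen member, -0.32 e. For the migrating hydrogen, the charge on H5 at the transition state of the hydrogen member, 0.24 e, and that at the transition state of the ethynyl member, 0.26 e, are about the same.

Where does the step end in each case? At this level, the reaction energy in electronic energy between the minima at the two ends of the path at ωB97M-V/def2-TZVP//B3LYP-D3(BJ)/def2-SVP in the gas phase for the ethynyl member, 83.3 kcal/mol, is higher than that for the hydrogen member, 76.4 kcal/mol.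

What comes with the lower barrier in this pair?

In this pair the lower barrier at ωB97M-V/def2-TZVP goes with the smaller share of its change in bond order that C8-H5 has made at the transition state.

In this pair the lower barrier goes with the more negative charge on C8 at the transition state.

In this pair the lower barrier goes with the lower reaction energy between the minima at the two ends of the path.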